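`CC[N:2]=[N+:8]=[N-:5].N#C[C:9](C#N)=[CH2:7]>>CC[N:2]1[N:8]=[N:5][CH2:7][C:9]1(C#N)C#N`

`COC[N:2]=[N+:8]=[N-:5].N#C[C:9](C#N)=[CH2:7]>>COC[N:2]1[N:8]=[N:5][CH2:7][C:9]1(C#N)C#N`

The two reactions drawn here belong to one class: read from left to right, each is a 1,3-dipolar cycloaddition of an azide to an alkene.

Both members share the alkene partner: C7 is an unsubstituted methylene end, doubly bonded to C9, and C9 carries two cyano groups. Both azides share a chain of three nitrogens, N2, N8 and N5, with the formal positive charge on the central N8, the formal negative charge on the terminal N5, and a carbon substituent on N2. In both reactions two bonds form, N2-C9 and N5-C7, each joining one end of the azide chain to one end of the alkene. None of the drawn bonds breaks: C9-C7 drops to a single bond, and N2-N8 drops to a single bond. The one change lies on N2, an atom that gains a bond: the ethyl member has an ethyl group there, and the methoxymethyl member has a methoxymethyl group, in which a methylene joins N2 to an oxygen that carries a methyl group. That oxygen stands two bonds away from N2. Each product is a five-membered ring of N2, N8, N5, C7 and C9, with a double bond between N8 and N5. C9 keeps both cyano groups, and N2 keeps the group it bore in the azide.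

The two barriers have the same kind of zero: the separated molecules; no structure is optimised anew for either level: the geometries are those of B3LYP-D3(BJ)/def2-SVP; the kind of energy and the medium stay the same throughout: electronic energy, in the gas phase; no lower barrier is named where the two lie within 1.0 kcal/mol.

At B3LYP-D3(BJ)/def2-SVP, the ethyl member has a barrier of 9.8 kcal/mol and the methoxymethyl member one of 11.2 kcal/mol; between the two lies a gap of 1.4 kcal/mol, the ethyl member being the lower.

At B3LYP-D3(BJ)/def2-TZVP the calculation gives 14.1 kcal/mol for the ethyl member and 15.7 kcal/mol for the methoxymethyl member, a gap of 1.6 kcal/mol with the ethyl member as the lower.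

Between B3LYP-D3(BJ)/def2-SVP and B3LYP-D3(BJ)/def2-TZVP the two barriers move by +4.3 kcal/mol (the ethyl member) and +4.5 kcal/mol (the methoxymethyl member); the gap between the two, counted as the methoxymethyl member's barrier less the ethyl member's, changes from +1.4 kcal/mol to +1.6 kcal/mol, by 0.2 kcal/mol.

With 648 pairs of 640 reactions of this class counted, the same change of level moves a barrier by 4.1 kcal/mol in the median and a pair's gap by 0.5 kcal/mol, sizes without sign; eight of ten gaps move by 1.0 kcal/mol or less; the order that is called at B3LYP-D3(BJ)/def2-SVP, in 382 pairs, stands at B3LYP-D3(BJ)/def2-TZVP in 316, is turned round in none and is too close to call in 66; the count takes in this pair too.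

As for a further pair of this class, the gap at B3LYP-D3(BJ)/def2-TZVP is usually found within 1.0 kcal/mol of the gap at B3LYP-D3(BJ)/def2-SVP; a single barrier is another matter: its median move, 4.1 kcal/mol, is at least twice the gap's, 0.5 kcal/mol; these numbers leave aside how near either level comes to the truth.

This pair's gap moves by 0.2 kcal/mol, within the allowance of 1.0 kcal/mol; and the order stands: the lower barrier is the ethyl member's at B3LYP-D3(BJ)/def2-SVP and at B3LYP-D3(BJ)/def2-TZVP.

How often such an estimate holds was counted on some computed cases of the class; for further cases it may hold less often.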